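Begin with the groups on the drawing: `C[C:1]1=[C:2](c2cc(F)cc(F)c2)[CH2:9]C[CH2:4]1>>C[C:1]1=[CH:4]C[CH:9]=[C:2]1c1cc(F)cc(F)c1.[H][H]`. You are looking at a ring of five carbons. C1 and C2 share the ring's double bond. C1 carries a methyl group, and C2 carries an aryl ring with two fluorines on it. Next to C1 sits C4, a ring methylene that bears H4. Next to C2 sits C9, another ring methylene, and it bears H9. Which bonds must change? H9-C9 breaks, C4-H4 breaks and H9-H4 forms. In the same step, C9-C2 and C1-C4 each rise to a double bond, and C2-C1 drops to a single bond. The step drawn here, read from left to right, is a loss of dihydrogen from a five-membered ring (a 1,4-elimination across the ring).

So what would you expect from these structures alone? The forecaster reasoned that losing C4-H4 and H9-C9 to gain H9-H4 and one extra pi bond would leave the step clearly endothermic. It thought the aryl ring would conjugate with the new diene and pull the barrier down a little. It judged the remote fluorines to have a small effect. It pictured the two hydrogens having to approach each other across the ring, and it guessed a high barrier from that. The forecaster argued that an endothermic step should have a late transition state resembling the diene with H9-H4 nearly formed. It pictured C4-H4 lengthening first as the allylic carbons start to rehybridize, with H9-H4 closing only then. It expected a smooth passage through one transition state and a path in one stage.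

Now to the calculation. Here the level is B3LYP-D3(BJ)/def2-SVP in the gas phase, energies are told in electronic energy and a barrier is measured from the minimum at the reactant end of the path, save where something else is named. By bond order is meant the Wiberg bond order in the IAO basis.

Where does the transition state lie? The transition state lies at 41% of the stretch of the path in which the bonds change.

How high does it stand? The calculation arrives at a barrier of 64.7 kcal/mol in electronic energy above the minimum at the reactant end of the path at ωB97M-V/def2-TZVP//B3LYP-D3(BJ)/def2-SVP in the gas phase. Beside it stands a barrier of 61.1 kcal/mol in electronic energy above the minimum at the reactant end of the path at B3LYP-D3(BJ)/def2-SVP in the gas phase. The blind forecast of 58.0 kcal/mol for the barrier in electronic energy above the minimum at the reactant end of the path at B3LYP-D3(BJ)/def2-SVP in the gas phase lies 3.1 kcal/mol under the calculated value.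

On the position of the transition state, the blind forecast that the transition state would be late does not hold: early or late is judged here by the bond orders: on average the three forming and breaking bonds have come 55% of their way at the transition state (early under 40%, late over 60%), which makes it central; the place on the way, in per cent of the stretch, is a second measure.

What do the two bonds to carbon do, C4-H4 and H9-C9? Along the path C4-H4 and H9-C9 change together. At the transition state, C4-H4 and H9-C9 are about equally far along. As for the sequence, the blind forecast that C4-H4 would change before H9-H4 along the path has the numbers leaning for it: the bond orders that follow put C4-H4 ahead, though its lead is not wide enough on every measure for a firm call.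

Now follow the path onward, and keep your eye on H9-H4: the point at 50% of the stretch of the path in which the bonds change has an electronic energy at B3LYP-D3(BJ)/def2-SVP in the gas phase of 59.9 kcal/mol above the minimum at the reactant end of the path, with 0.91 Å for H9-H4 (bond order 0.62), 1.66 Å for H9-C9 (0.28), 1.68 Å for C4-H4 (0.27). Stay with H9-C9 and C4-H4 as well: the point at 93% of that stretch has an energy of 45.1 kcal/mol, with 0.77 Å for H9-H4 (bond order 0.92), 2.10 Å for H9-C9 (0.05), 2.12 Å for C4-H4 (0.05).

The point at 93% of that stretch is not the path's end: its energy stands 12.8 kcal/mol above the minimum at the product end of the path. The step comes with a 32.3 kcal/mol reaction energy in electronic energy between the minima at the two ends of the path at B3LYP-D3(BJ)/def2-SVP in the gas phase.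

The blind forecast that the path would run in one stage holds: the path has a single stage.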